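In `CC(C)[C@H:5]1[O:9][C@H:7]1C>>CC(C)[CH2:5][O+:9]=[C-:7]C` three atoms carry labels. C5 is a ring carbon that bears an isopropyl group and one hydrogen. C7 is the other ring carbon; it bears a methyl group and the hydrogen H7. O9 is the ring oxygen, bonded to C5 and to C7. The reactant is an epoxide, a ring of three made of two carbons and one oxygen, and both ring carbons are drawn as stereocentres. All of its hydrogens sit on carbon: seven in the isopropyl group, three in the methyl group and one on each ring carbon, twelve bonds to hydrogen in all.

In `C=N/[CH:4]=[C:3](/[OH:2])[C:8](N)=O>>[H]/[O+:2]=[C-:3]/[CH:4](N=C)[C:8](N)=O` four atoms carry labels. C4 is an alkene carbon that bears one hydrogen and the nitrogen of a methylene imine group. C3 is its partner in the double bond; it bears the hydroxyl oxygen O2 and the carboxamide carbon C8. C8 itself carries a carbonyl oxygen and an amino group. The reactant is an open chain, an enol flanked by an imine and a primary amide. It has six bonds to hydrogen: two on the imine methylene, one on C4, one on O2 and two on the amide nitrogen.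

In the epoxide two bonds break and one forms. C7-H7 breaks and C5-H7 forms: the hydrogen passes from one ring carbon to its neighbour. C5-C7 breaks, the ring opens at its carbon-carbon side, and O9 remains the sole link between the two carbons. O9-C7 rises to a double bond. The product is an open chain. C5 is now a methylene group between the isopropyl group and O9. O9 is drawn with a formal positive charge and C7 with a formal negative charge, and C7 keeps its methyl group and its bond to O9 alone. Neither carbon is a stereocentre any longer.

In the second reaction one bond forms and one breaks. C8-C3 breaks and C8-C4 forms: the carboxamide group passes whole from one alkene carbon to the other. C3-C4 drops to a single bond, and C3-O2 rises to a double bond. In the product C4 is a saturated carbon that holds its hydrogen, the imine nitrogen, C8 and C3. O2 keeps its hydrogen and is drawn with a formal positive charge; C3 is drawn with a formal negative charge and is bonded to O2 and C4 alone.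

At each saddle point three of the four named atoms form a ring, and one changing bond lies outside it. Read side by side, the drawings share a motif. In each, an atom or group moves from one carbon to the adjacent carbon, the carbon it leaves ends with a formal negative charge, and the oxygen on that carbon ends with a formal positive charge and a double bond to it. The drawings part in many respects. The first reaction starts from a ring and opens it by cutting the link between the two carbons; the second starts from an open chain and keeps the link as a single bond. The oxygen of the first product joins two carbons, the oxygen of the second product a carbon and a hydrogen. The first molecule holds carbon, hydrogen and oxygen alone; the second holds two nitrogens and a second oxygen as well. The migrating atom is a hydrogen in the first reaction and a carbon in the second.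

Read off the lists of changing bonds, one or more of the bonds that form or break in the first reaction end at a hydrogen atom, in the second reaction none does; both start from one molecule and end as one. All barriers here stand at ωB97M-V/def2-TZVP on geometries from B3LYP-D3(BJ)/def2-SVP in the gas phase; each barrier is counted from the minimum at the reactant end of the path. A frequency calculation at B3LYP-D3(BJ)/def2-SVP gives the zero-point and thermal terms; the temperature is 298.15 K. For the first reaction, in kcal/mol: 77.9 in electronic energy, 74.0 with zero-point energy, 74.0 as an enthalpy, 73.9 as a free energy (harmonic, 1 atm), 73.9 as a free energy (low modes after Grimme, 1 M). The second reaction's barrier in kcal/mol: electronic energy 76.0; with zero-point energy 73.4; enthalpy 73.7; free energy (harmonic, 1 atm) 73.2; free energy (low modes after Grimme, 1 M) 73.2. From 1 atm to 1 M neither free-energy barrier moves: in each reaction one species becomes one saddle point. The low modes' treatment after Grimme moves the first reaction's barrier by 0.0 and the second's by 0.0 kcal/mol in the last step, apart from the standard state.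

For the passage of H7 from C7 to C5, -3.9 kcal/mol is the first reaction's zero-point step; the 830 reactions from one molecule, where a hydrogen goes from carbon to carbon, have a median of -3.7, with the first tenth at -5.2 and the last at -2.7 kcal/mol: it lies between the two tenths. In the passage of C8 from C3 to C4 the migrating atom is a carbon, and among the 665 reactions from one molecule with no hydrogen among the atoms whose bonds form or break, whose changing bonds close a ring of three, the zero-point step has a median of -1.8 and its first and last tenth at -2.6 and -1.0 kcal/mol: the second reaction's, -2.6 kcal/mol, lies just at the first of these two tenths. Between the hydrogen shift and the carbon shift, adding zero-point energy moves the first reaction's barrier by -3.9 and the second reaction's by -2.6 kcal/mol: the first reaction's step is the lower by 1.3 kcal/mol. Of the twelve bonds to hydrogen in the epoxide, C7-H7 breaks, and above 2,500 cm-1 the first reaction has twelve modes in the reactant and eleven at the saddle point, the second six and six; in both the first count equals the number of bonds to hydrogen atoms. With C7-H7 breaking and C5-H7 forming in the epoxide, of the two zero-point steps the modes above 2,500 cm-1 give -4.5 in the first reaction and +0.5 kcal/mol in the second, 5.0 kcal/mol apart, the lower in the first reaction; all other modes together give +0.6 in the first and -3.1 kcal/mol in the second. Beside a migrating carboxamide carbon stands a migrating hydrogen, and the zero-point step is the lower where a hydrogen is among the atoms whose bonds form or break, as in 79 of 100 pairs of this kind. The modes above 2,500 cm-1 are the stretches of the bonds to hydrogen; in the first reaction the hydrogen whose bond breaks has no such stretch at the saddle point, and that stretch's zero-point energy comes off the barrier. For the epoxide opening and the carboxamide shift side by side, in electronic energy the first reaction's barrier is the higher by 1.9 kcal/mol; in free energy (low modes after Grimme, 1 M) the two lie within 1.0 kcal/mol of each other: the gap has closed to within that mark.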